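Read the drawing first: `CC(C)(C)O[C@@:5](Oc1ccccc1)([N@@H+:11]1CCC[C@@H](Oc2ccc(-c3noc(-c4ccc(O)cc4)n3)cc2)C1)[O-:7].c1[c:10](=[O:8])[nH:9]ccc1>>c1c(O[C@@H]2CCC[N:11](C2)[C@@:5](Oc2ccccc2)([OH:7])OC(C)(C)C)ccc(c1)-c1nc(-c2ccc(O)cc2)on1.[OH:8][c:10]1[n:9]cccc1`. In the substrate, C5 carries four groups: a tert-butoxy oxygen, a phenoxy oxygen, the negatively charged O7 and the ring nitrogen N11. N11 holds H11 and a positive charge. The ring around N11 also bears a large aryloxy arm on one of its carbons, and that arm holds none of the atoms that react. In the pyridone, N9 holds H9 and sits next to C10, and C10 carries O8 as a carbonyl oxygen. So each molecule offers one hydrogen and one atom to take a hydrogen. Two bonds must break, N11-H11 and N9-H9, and two must form, O7-H9 and H11-O8. In the products, N11 is a neutral ring nitrogen, O7 carries the former H9, N9 is a bare ring nitrogen and O8 is a hydroxyl oxygen on C10 holding H11.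

The change drawn is a proton relay by way of 2-pyridone which converts a zwitterionic tetrahedral adduct into the neutral form.

The forecaster reasoned that O7 was the most basic site and that H9 on the pyridone nitrogen was fairly acidic. It reasoned that H9 would move first and that O8 would then turn basic enough to pull H11 from N11. At the transition state H9 should therefore be mostly on O7 or close to shared, and H11 should be only moderately stretched away from N11. The forecaster judged that closing the cycle needed only a small shift of the heavy atoms, and it expected a low barrier.

GFN2-xTB gave the bond orders, of Wiberg's kind.

Begin with the two bonds to hydrogen in the reactants: the computation returns N11-H11 at 1.05 Å at the reactant end and an N9-H9 distance of 1.05 Å at the reactant end of the path. Now take H9: the optimised saddle point has an N9-H9 length of 1.37 Å in the transition structure and an O7-H9 distance of 1.14 Å at the saddle point. The guess of 1.15 Å for O7-H9 ended up 0.01 Å too long. The other proton, H11, shows N11-H11 of length 1.13 Å in the transition state and an H11-O8 distance of 1.43 Å at the transition state. The forecast of 1.20 Å for N11-H11 proved 0.07 Å too long.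

Bond orders give a second reading of the same structure. Around H9 there is an O7-H9 bond order of 0.52 and an N9-H9 bond order of 0.34. Around H11 there is an N11-H11 bond order of 0.64 and an H11-O8 bond order of 0.24. The two carbon-oxygen bonds at the receiving oxygens show a C5-O7 bond order of 1.12 and an O8-C10 bond order of 1.39.

How high is the climb?

The source of the coordinates and energies is OrbMol v2, a neural network potential. Energies are gas-phase electronic energy, measured from the starting minimum, unless noted; at the reactant end the molecules form a single complex.

For this step the computation gives a barrier that comes to 6.1 kcal/mol. The blind forecast of 3.0 kcal/mol for the barrier turned out 3.1 kcal/mol too low. On the product side stands a reaction energy that comes to -1.7 kcal/mol between the two end minima, where the products stay together as one complex. The path started from a single starting conformer. The potential was built to copy ωB97M-V in def2-TZVPD. The energy of the saddle point was lowered by three tenths of a kcal/mol, to match DFT on related steps.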